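Start with what hangs on the reacting atoms in `[CH:9]#[N+:1][NH-:2].C[Si](C)(C)C[C:5]#[CH:3]>>C[Si](C)(C)C[c:5]1[cH:9][n:1][nH:2][cH:3]1`. The left-hand partner, `[CH:9]#[N+:1][NH-:2]`, is a chain of three heavy atoms, C9, N1 and N2, with one hydrogen on C9, one hydrogen on N2 and nothing else on N1 than its two neighbours. As drawn, N1 carries the formal plus charge and N2 the formal minus charge. The right-hand partner, `C[Si](C)(C)C[C:5]#[CH:3]`, has one hydrogen on C3, the open end of the triple bond. C5, the other end, carries a methylene group, and that methylene carries a trimethylsilyl group, which puts the silicon two bonds from C5. Of the five reacting atoms, C5 alone carries a carbon group. The step drawn here, read from left to right, is a 1,3-dipolar cycloaddition of a nitrile imine to an alkyne.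

Two new bonds have to be made, and the labels say where. C9, the carbon end of the nitrile imine, goes onto the alkyne carbon that carries the substituent: C9-C5 forms. N2, the nitrogen end, goes onto the alkyne carbon that carries the hydrogen: N2-C3 forms. No atom leaves, and every pair of atoms bonded on the left is still bonded on the right. The hydrogens stay where they are, one each on C9, N2 and C3.

The product is `C[Si](C)(C)C[c:5]1[cH:9][n:1][nH:2][cH:3]1`, a pyrazole: a five-membered ring of C5, C9, N1, N2 and C3, with the two nitrogens bonded to each other. The trimethylsilylmethyl group stands on C5, whose ring neighbours are C9 and C3. N2 holds its hydrogen and N1 has none.

Three further bonds belong to the change, all of them inside the old partners. C9-N1 is drawn triple in the nitrile imine and C5-C3 is drawn triple in the alkyne; on the right, both are bonds of the pyrazole ring. N1-N2 joins the two nitrogens on both sides of the arrow.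

At the saddle point of this step, the reacting atoms form a ring of five atoms: C9, N1, N2, C3 and C5. The path from that saddle point runs down to both ends, the two partners on one side and the pyrazole on the other.

At B3LYP-D3(BJ)/def2-SVP in the gas phase: electronic energies, counted from the complex of the two partners; a bond's progress is the share made of its change in Wiberg bond order between the path's two ends. The barrier comes to 15.5 kcal/mol, the reaction energy to -99.5 kcal/mol. At the saddle point C9-C5 measures 2.31 Å (bond order 0.24) and N2-C3 measures 2.41 Å (bond order 0.21). There the two forming bonds have come 17% of their way on the mean; in its class, 149 steps computed alike, the median is 15% and eight of ten lie between 13% and 17%: this step lies at the upper edge of that span, within a point of its end. Of these steps the half with a reaction energy of -107.9 kcal/mol or under has its saddle points at a median of 14%, the other half at 16%: 2 points apart, the more downhill half the less far along, but step by step the tie is weak (a correlation of +0.44 between reaction energy and progress; under +0.50): in this class the two halves do not part clearly; this step is of the less downhill half. Beside two other classes computed alike, from the most downhill on, each with its median reaction energy and the median of how far the bonds have come at its saddle points: this step's class, 149 steps: -107.9 kcal/mol, 15%; a propargyl Claisen-type [3,3]-sigmatropic rearrangement to an allene, 120 steps: -24.9 kcal/mol, 38%; a retro-Diels-Alder loss of an alkyne from a 7-oxanorbornadiene to a furan, 90 steps: +11.2 kcal/mol, 60%. Within 2 points of the median of this step's class: there lie eight of ten or more of its steps, and so much a next step of the class has to allow for.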